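What would someone make of `[H]/N=[C:2](/C)[C@@H:8](N)[C:7](O)=[C:1]=C>>[H]/N=[C:2](/C)[C:1](=C)/[C:7](O)=[CH:8]\N` with nothing but the drawing in hand? The forecaster pictured the imine carbon C2 shifting from one end of a three-carbon span to the other. The forecaster reasoned that a trigonal carbon could bridge both ends of that span at once. It reasoned further that the amino group on C8 and the hydroxyl group on C7 would stabilise whatever character developed in the fragment left behind. Even so, the forecaster argued that one carbon-carbon bond should be largely broken before the new one is made, and that the barrier should be set accordingly. For the geometry, the forecaster expected both partial bonds to be stretched, with the breaking contact the shorter of the two. The forecaster judged bond breaking and bond making to be balanced, and it concluded that the transition state would be central.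

What do the drawn structures themselves fix? In the reactant `[H]/N=[C:2](/C)[C@@H:8](N)[C:7](O)=[C:1]=C`, C8 carries an amino group and is bonded to both C2 and C7. C7 carries the hydroxyl group and is doubly bonded to C1, the middle carbon of an allene. In the product `[H]/N=[C:2](/C)[C:1](=C)/[C:7](O)=[CH:8]\N`, C2-C8 breaks and C1-C2 forms. C7-C1 drops to a single bond, and C7-C8 rises to a double bond. The four reacting atoms C1, C2, C7 and C8 form a ring of four at the transition state.

How far apart are the atoms there? The calculation gives C2-C8 at 2.45 Å and C1-C2 at 2.32 Å at the transition state. Which of the two is the tighter contact? On that point: C1-C2 at the transition state, 2.32 Å, is shorter than C2-C8, 2.45 Å. The forecast that the breaking contact would be the shorter of the two does not hold.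

Distances alone say nothing about how much bonding is left, and a definition has to come in before any such number: charges are IAO charges and bond orders are Wiberg bond orders in the IAO basis, at B3LYP-D3(BJ)/def2-SVP on the data set's geometries. The calculation then gives a bond order of 0.15 for C2-C8 at the transition state and a bond order of 0.21 for C1-C2. For the two bonds of the backbone it gives a bond order of 1.14 for C7-C1 and a bond order of 1.30 for C7-C8. What share of its own change has each of the two partial bonds made? On the breaking one, C2-C8 stands at 84% of its change in bond order; on the forming one, C1-C2 stands at 21% of its change in bond order. Set side by side: at the transition state, C1-C2 is less advanced than C2-C8. Bond breaking thus leads bond making, as the forecaster first argued, and their progress is less balanced than it went on to judge. Averaged, the two forming and breaking bonds have made 53% of their change in bond order on average at the transition state.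

Where does the charge sit in this picture? The calculation puts a charge of 0.26 e on C2, with a charge of -0.31 e on C1 and a charge of -0.10 e on C8.

How high is the saddle point? A convention has to be fixed before that question can be answered: what follows is electronic energy at B3LYP-D3/TZVP in the gas phase wherever nothing else is named, with each barrier counted from the reactant as the data set optimised it on its own. Bond orders and charges are ours, at B3LYP-D3(BJ)/def2-SVP on the geometries of the RGD1 data set; the energies are that set's own, at B3LYP-D3/TZVP; the set assigned the saddle point to this reaction with a trained classifier, and it reports no path followed from it at a DFT level. The data set lists this step in the opposite direction: the side told here as the reactant is the one that it lists as the product, and the barrier told here is counted from the data set's own energies of the saddle point and of that side. With that in place, the calculation gives a barrier in electronic energy at B3LYP-D3/TZVP in the gas phase (above the reactant as the data set optimised it on its own) that comes to 66.1 kcal/mol. For the balance of the two sides it gives a -15.1 kcal/mol reaction energy in electronic energy at B3LYP-D3/TZVP in the gas phase (between the molecules of the two sides, each as the data set optimised it on its own). For the way back it gives a reverse barrier in electronic energy at B3LYP-D3/TZVP in the gas phase (above the product as the data set optimised it on its own) that comes to 81.2 kcal/mol.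

What remains is to set each item of the forecast against its number. On the barrier: the blind forecast of 38.0 kcal/mol for the barrier in electronic energy at B3LYP-D3/TZVP in the gas phase (above the reactant as the data set optimised it on its own) lies 28.1 kcal/mol under the calculated value. On the breaking bond: the blind forecast of 2.08 Å for C2-C8 at the transition state is 0.37 Å shorter than the calculated value. On the forming bond: the forecast of 2.20 Å for C1-C2 is 0.12 Å shorter than the calculated value and counts as a hit. On the place of the transition state: the blind forecast that the transition state would be central holds: the transition state is central.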